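`CC[N:9]=[N+:2]=[N-:1].FC(F)(F)Oc1ccc([C:6]#[N:5])cc1`

Which ring of atoms do you watch in this step? At the saddle point the reacting atoms form a ring of five, N9, N2, N1, N5 and C6, and you can find each of them in the reaction as drawn: `CC[N:9]=[N+:2]=[N-:1].FC(F)(F)Oc1ccc([C:6]#[N:5])cc1>>CC[n:9]1[n:2][n:1][n:5][c:6]1-c1ccc(OC(F)(F)F)cc1`. The step drawn here, read from left to right, is a 1,3-dipolar cycloaddition of an organic azide to a cyano group.

Take the azide, `CC[N:9]=[N+:2]=[N-:1]`. Its chain of three nitrogens starts at N9, which bears the ethyl group and is drawn with a double bond to N2. N2 carries the formal positive charge, and another double bond joins it to the end atom N1, which carries the formal negative charge. Now the other molecule, `FC(F)(F)Oc1ccc([C:6]#[N:5])cc1`. Its cyano group is drawn with a triple bond between C6 and N5. What sits on C6? A benzene ring, joined to C6 by a single bond, and on that ring, para to the cyano group, a trifluoromethoxy group: an oxygen whose carbon bears three fluorines. N5 is the end atom of the cyano group and bears nothing beyond C6.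

Which bonds must form? Two of them: N9-C6 joins the ethyl-bearing nitrogen of the azide to the cyano carbon, and N1-N5 joins the end nitrogen of the azide to the cyano nitrogen. The product, `CC[n:9]1[n:2][n:1][n:5][c:6]1-c1ccc(OC(F)(F)F)cc1`, is a tetrazole, whose ring holds the new bonds N9-C6 and N1-N5 alongside N9-N2, N2-N1 and C6-N5, now drawn as ring bonds. N9 there bears the ethyl group and C6 the benzene ring, and the formal charges of the azide are gone.

One level throughout, B3LYP-D3(BJ)/def2-SVP, geometries and harmonic frequencies included; 298.15 K, ideal gases at 1 atm each; in this class two molecules meet at the saddle point; each barrier is taken from the separated molecules. From electronic to Gibbs free energy a barrier adds three changes: zero-point energy, thermal enthalpy, and entropy times minus the temperature. This step's correction, +13.8 kcal/mol, is the barrier in free energy, 33.6 kcal/mol, less the electronic barrier, 19.8 kcal/mol. The entropy term alone comes to +13.6 kcal/mol: at the saddle point two molecules move as one unit, and free motion has turned into vibration. The corrections of 31 counted steps of the class have a median of +13.6 kcal/mol; four fifths lie from +12.8 kcal/mol to +14.3 kcal/mol; the step told here lies inside that range. To estimate a further step of this class, add 13.6 kcal/mol to its electronic barrier and expect to be within 0.8 kcal/mol, as for at least four in five counted steps. Tried on this step: 19.8 kcal/mol and 13.6 kcal/mol add up to 33.4 kcal/mol; the calculation gives 33.6 kcal/mol: 0.2 kcal/mol off, inside the margin.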